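`FC(F)(F)[C:1]([CH:9]=[CH2:5])=[CH2:8].CN(C)C(=O)[CH:7]=[CH2:6]>>CN(C)C(=O)[C@@H:7]1[CH2:8][C:1](C(F)(F)F)=[CH:9][CH2:5][CH2:6]1`

`FC(F)(F)[C:1]([CH:9]=[CH2:5])=[CH2:8].O=[N+]([O-])[CH:7]=[CH2:6]>>O=[N+]([O-])[C@@H:7]1[CH2:8][C:1](C(F)(F)F)=[CH:9][CH2:5][CH2:6]1`

Read from left to right, both reactions drawn here are of one class: each is a Diels-Alder reaction.

The diene is the same in the dimethylcarbamoyl member and the nitro member: a butadiene with a trifluoromethyl group on the inner carbon C1. Its chain runs C8, C1, C9, C5, with double bonds at C1-C8 and C5-C9 and a methylene carbon at each end. The partner in each case is an alkene with a methylene end, C6, and a substituted carbon, C7. The bonds that form are also the same. C5-C6 forms between one end of the diene and the methylene end of the alkene, and C8-C7 forms between the other end of the diene and the substituted carbon. No bond breaks outright. C1-C8 drops to a single bond, C5-C9 drops to a single bond, C6-C7 drops to a single bond, and C9-C1 rises to a double bond.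

The one thing changed is the group on C7. In the dimethylcarbamoyl member, C7 carries a carbonyl carbon bonded to a nitrogen with two methyl groups, and the partner is the dimethylamide of acrylic acid. In the nitro member, C7 carries the nitrogen of a nitro group, and the partner is nitroethene. Each group sits directly on a reacting atom, at one end of the new bond C8-C7. Each product is a cyclohexene, its six-membered ring made of C7, C8, C1, C9, C5 and C6. The ring double bond lies at C9-C1, the trifluoromethyl group stays on C1, and C8 lies between C1 and the group-bearing C7.

Both members' barriers are counted from the separated molecules; no structure is optimised anew for the other kind of energy: geometries and harmonic frequencies are those of B3LYP-D3(BJ)/def2-SVP; two barriers that lie 1.0 kcal/mol or less apart count as too close to call; the level and the medium stay the same throughout: B3LYP-D3(BJ)/def2-SVP, in the gas phase; the free energies are for 298.15 K, each molecule taken as an ideal gas at 1 atm; from two separated molecules a barrier in free energy also counts the free motion that is lost when the two move as one at the saddle point, which the electronic energy leaves out.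

In electronic energy the barrier is 6.3 kcal/mol for the dimethylcarbamoyl member and 7.8 kcal/mol for the nitro member; the dimethylcarbamoyl member's is the lower by 1.5 kcal/mol.

The dimethylcarbamoyl member's barrier stands at 22.5 kcal/mol and the nitro member's at 22.9 kcal/mol in free energy; at 0.4 kcal/mol apart the two are too close to call.

The barriers move by +16.2 kcal/mol for the dimethylcarbamoyl member and by +15.1 kcal/mol for the nitro member between electronic energy and free energy; with its sign, as the nitro member's barrier less the dimethylcarbamoyl member's, the gap reads +1.5 kcal/mol and then +0.4 kcal/mol: a move of 1.1 kcal/mol.

Across 3,505 counted pairs of 3,749 reactions in this class, 15.0 kcal/mol is the median size of a barrier's move and 0.3 kcal/mol that of a gap's; eight of ten gaps move by 0.7 kcal/mol or less; the order that is called in electronic energy, in 2,051 pairs, stands in free energy in 1,832, is turned round in 1 and is too close to call in 218; this pair is one of those counted.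

When a further pair of the class is taken up, carry the gap over from electronic energy to free energy unchanged and allow 0.7 kcal/mol, which covers eight cases of ten; the barriers themselves move at least twice as far: 15.0 kcal/mol in the median against 0.3 kcal/mol; how true the harmonic treatment is lies outside these numbers.

Here the gap moves by 1.1 kcal/mol and so lies beyond the 0.7 kcal/mol that eight of ten keep; the order of the two is called in electronic energy and too close to call in free energy.

How often such an estimate holds was counted on some computed cases of the class; for further cases it may hold less often.

Outside that comparison, on the same geometries, the more reliable ωB97M-V/def2-TZVP gives electronic barriers of 13.7 kcal/mol for the dimethylcarbamoyl member and 14.9 kcal/mol for the nitro member.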